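Read the groups at the reacting atoms straight off the drawing: an aryl ring on one end of the azide, a methyl group on one alkene carbon, a single hydrogen on the other: `N#Cc1ccc([N:6]=[N+:1]=[N-:4])cc1.C[C:9]1=[CH:3]C1>>C[C@:9]12C[C@H:3]1[N:4]=[N:1][N:6]2c1ccc(C#N)cc1`. The step drawn here, read from left to right, is a 1,3-dipolar cycloaddition of an azide to an alkene.

The azide `N#Cc1ccc([N:6]=[N+:1]=[N-:4])cc1` is a benzene ring carrying a cyano group and, para to it, the azide chain. That chain runs N6, N1, N4: N6 is attached to the ring, N1 carries the formal plus charge, and N4, at the free end, carries the formal minus charge. The alkene `C[C:9]1=[CH:3]C1` is a methyl-substituted cyclopropene, a three-membered carbon ring with its double bond between C9 and C3. C9 carries the methyl group and C3 the hydrogen, and the third ring carbon is a methylene bonded to both.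

The product `C[C@:9]12C[C@H:3]1[N:4]=[N:1][N:6]2c1ccc(C#N)cc1` holds every atom of both reactants in one molecule. Two bonds are new: N6-C9 and N4-C3. None is gone: each pair of atoms joined in the reactants is still joined in the product. C9-C3 drops to a single bond, and N6-N1 drops to a single bond. N4 and N1 are joined by a double bond in the product, and neither carries a formal charge there. C9, C3, N4, N1 and N6 make up a five-membered ring, which shares its C9-C3 edge with the three-membered ring. In the product, C9 has four neighbours: the methyl carbon, the methylene carbon, C3 and N6. C3 has the methylene carbon, C9, N4 and its hydrogen.

A reaction energy is the difference between the separate, relaxed molecules of the two sides; both levels are run on one set of geometries, from B3LYP-D3(BJ)/def2-SVP; electronic energies in the gas phase are used throughout. This step's reaction energy is -50.6 kcal/mol at M06-2X/def2-TZVP and -54.9 kcal/mol at ωB97M-V/def2-TZVP; the shift is -4.3 kcal/mol. Among the 636 steps counted for this class, the median shift is -3.4 kcal/mol, with eight of ten between -4.0 kcal/mol and -2.8 kcal/mol; this step is among those counted and lies under that span. As to a further step of the class, take 3.4 kcal/mol off its reaction energy at M06-2X/def2-TZVP to estimate the one at ωB97M-V/def2-TZVP, give or take 0.6 kcal/mol, as far as that span reaches from the median; the margin tells how well the one level can stand in for the other in this class, not how accurate either is. For this step the rule yields -50.6 kcal/mol less 3.4 kcal/mol, that is -54.0 kcal/mol; the value computed at ωB97M-V/def2-TZVP is -54.9 kcal/mol, a gap of 0.9 kcal/mol, outside the margin.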